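`CC(=O)[N-:8]/[N+:6](C)=[N:7]/C.COC(=O)O[CH:5]=[CH2:2]>>COC(=O)O[C@H:5]1[N:7](C)[N:6](C)[N:8](C(C)=O)[CH2:2]1`

`CC(=O)[N-:8]/[N+:6](C)=[N:7]/C.C1CC1[CH:5]=[CH2:2]>>CC(=O)[N:8]1[N:6](C)[N:7](C)[C@@H:5](C2CC2)[CH2:2]1`

The pair shown is made of two reactions of a single class: from left to right as drawn, a 1,3-dipolar cycloaddition of an azimine to an alkene each time.

The single change from one reaction to the other is the group on C5: the methoxycarbonyloxy member carries a methoxycarbonyloxy group there, bound through an oxygen atom, and the cyclopropyl member carries a cyclopropyl group, bound through a ring carbon. On the left-hand side of each reaction stand two separate molecules. One is the same in both members: the azimine, a chain of three nitrogen atoms, N7, N6 and N8. N7 and N6 each carry a methyl group and are joined by a double bond; N6 bears a formal positive charge, and N8, which carries an acetyl group, bears a formal negative charge. The other molecule is an alkene, with C5 doubly bonded to the terminal methylene carbon C2. On the right-hand side of each reaction stands one neutral molecule with a saturated five-membered ring of three nitrogen atoms and two carbon atoms. In that ring, two bonds are new: N7-C5 and N8-C2 form. C5-C2 drops to a single bond, and N7-N6 drops to a single bond. The formal charges on N6 and N8 are gone. The changed group stands on C5 on both sides, directly on an atom whose bonds change.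

Both reaction energies are defined alike: the difference between the separate, relaxed molecules of the two sides, with the left-hand side subtracted; what is compared throughout is the electronic reaction energy at B3LYP-D3(BJ)/def2-SVP; the same structures, those optimised in the gas phase, are used in both media; lower means further towards the negative; at 1.0 kcal/mol or less apart, two reaction energies are too close to call.

In the gas phase the reaction energy of the methoxycarbonyloxy member is -54.0 kcal/mol and that of the cyclopropyl member -46.8 kcal/mol; the two differ by 7.2 kcal/mol, with the methoxycarbonyloxy member the lower.

For the reaction energy in a conductor-like polarizable continuum model of toluene the calculation returns -50.8 kcal/mol for the methoxycarbonyloxy member and -43.7 kcal/mol for the cyclopropyl member, so that the methoxycarbonyloxy member lies 7.1 kcal/mol lower.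

Subtracting the methoxycarbonyloxy member's reaction energy from the cyclopropyl member's gives the energy of a formal exchange: the cyclopropyl member's reaction forwards, the methoxycarbonyloxy member's backwards.

The step from the gas phase to the conductor-like model of toluene changes the reaction energy of the methoxycarbonyloxy member by +3.2 kcal/mol and that of the cyclopropyl member by +3.1 kcal/mol; with its sign, the difference is +7.2 kcal/mol before and +7.1 kcal/mol after the change, 0.1 kcal/mol apart.

For this class the count runs over 289 pairs, which draw on 214 reactions: by size, reaction energies shift by 3.3 kcal/mol in the median and differences change by 0.5 kcal/mol; eight in ten differences change by no more than 0.9 kcal/mol; a lower member is named in the gas phase in 224 pairs; in the conductor-like model of toluene that member stays lower in 207, gives way in none, and the call is too close in 17; this pair is part of that count.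

On a further pair from this class, estimate the difference in the conductor-like model of toluene by the one in the gas phase; eight times out of ten the two lie within 0.9 kcal/mol; the ranking is kept in 207 of 224 ranked pairs; one reaction energy alone shifts by 3.3 kcal/mol in the median, at least double the 0.5 kcal/mol of a difference; the accuracy of the continuum model is not what these counts test.

In this pair the difference changes by 0.1 kcal/mol, within the rule's 0.9 kcal/mol; the ranking is the same both times: the methoxycarbonyloxy member lies lower in the gas phase and in the conductor-like model of toluene.

How often such an estimate holds was counted on some computed cases of the class; for further cases it may hold less often.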